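Notes on one step, for later use: `c1(-c2c(cccc2)O)nc([C@H]2SC[C@H](N2C)[C@]([NH+:2]2CCCC2)(OC)[O-:9])cs1.c1[c:8]([nH:4]ccc1)=[O:3]>>[OH:9][C@@]([C@@H]1CS[C@@H](N1C)c1nc(sc1)-c1ccccc1O)([N:2]1CCCC1)OC.c1cc[c:8]([n:4]c1)[OH:3]`

The forecaster pictured the pyridone as a shuttle working on both charged centres of the substrate. Reading the drawing myself: in the substrate O9 carries the negative charge and N2 the positive one, and both sit on the same carbon. N2 bears H2. In the pyridone H4 sits on N4, and O3 is doubly bonded to C8. Between the two sides, O9-H4 and H2-O3 form, while N2-H2 and N4-H4 break. The step is a proton relay via 2-pyridone that turns a zwitterionic tetrahedral adduct into the neutral one.

Separated charges on nearby atoms should be very unfavourable in the gas phase. The forecaster reasoned that the substrate would therefore be a high-energy species. It reasoned that neutralising those charges would release a great deal of energy, and it judged that the pyridone's switch of tautomer would cost far less. So the step should be strongly downhill, with an early transition state and a barrier pulled down to match.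

On the two protons, the forecaster argued that O9 would be by far the strongest base present. H4 should therefore sit well over toward O9 at the transition state. The forecaster expected H2 to stay closer to N2. It reasoned that O3 would turn strongly basic only once the pyridone had lost H4 and gained anionic character. The forming bond from H2 to O3 should therefore be the longer of the two.

Ground rules for these notes: barriers count from the reactant-side minimum, as gas-phase electronic energy; at the reactant end the molecules form a single complex. OrbMol v2 (a neural network potential) supplied the geometries and energies.

How high is the saddle point? The step carries a 4.6 kcal/mol barrier; the blind forecast of 3.0 kcal/mol for the barrier lies 1.6 kcal/mol under the calculated value. For the overall energy balance, the computation shows a -1.8 kcal/mol reaction energy, between the two end minima, where the products stay together as one complex. At this level, and between these minima, the step is less downhill than the forecaster expected. The barrier counts from one conformer and arrangement of the partners, and a lower one is not ruled out.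

Next, the bonds. GFN2-xTB yielded the bond orders, of Wiberg's kind. The breaking bonds come up here. The reactant side has N2-H2 measuring 1.04 Å at the path's start and N4-H4 at 1.05 Å at the reactant end. The next picture has N2-H2 measuring 1.09 Å at the saddle and an N2-H2 bond order of 0.71. The proton on the pyridone side shows N4-H4 of length 1.36 Å at the saddle point and an N4-H4 bond order of 0.35. Side by side, N4-H4 at the saddle point, 1.36 Å, is longer than N2-H2, 1.09 Å. The pyridone's carbon-oxygen bond comes with an O3-C8 bond order of 1.40 at the saddle point.

Now the forming bonds. The product has O9-H4 of length 0.99 Å at the product end of the path and H2-O3 at 1.01 Å at the product end. The optimised structure between the two sides carries an O9-H4 bond order of 0.51 at the saddle. That same structure has O9-H4 at 1.15 Å in the transition structure; the forecast of 1.20 Å for O9-H4 is 0.05 Å longer than the calculated value. O3 carries an H2-O3 bond order of 0.19 and H2-O3 at 1.50 Å at the saddle point. The forecast of 1.45 Å for H2-O3 is 0.05 Å shorter than the calculated value. The potential was built to copy ωB97M-V with def2-TZVPD. A fit to DFT on steps of this kind lowered the energy of the saddle point by three tenths of a kcal/mol. The electronic energies include no zero-point energy, and a hydrogen moves in this step.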